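Notes to self, one step to keep straight: `CO[C:6](C)=[C:3]=O.CCC[CH:7]=[O:2]>>CCC[C@H:7]1[C@:6](C)(OC)[C:3](=O)[O:2]1`.

Left side, the ketene. C6 carries a methoxy group and a methyl group, and its fourth bond is the second half of a double bond to C3. C3 has no substituent of its own: it holds a double bond to C6 and a double bond to its oxygen, and nothing else. Left side, the aldehyde. C7 carries a hydrogen and a propyl chain and has a double bond to O2.

Right side, the product. C7 is joined to C6, C6 to C3, C3 to O2 and O2 back to C7, so a ring of four atoms closes. That ring contains an ester group, with the ring oxygen O2 and the carbonyl oxygen both on C3, which makes the product a lactone. The methoxy and methyl groups are still on C6, and the propyl chain and hydrogen are still on C7. C6 and C7 each now have four different substituents, and the product as drawn gives each of them a defined configuration.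

What has to happen between the two ends? Two new bonds form, one from carbon to carbon and one from carbon to oxygen, and both double bonds at the reacting atoms give way to single bonds. C3 keeps its double bond to the oxygen it came with. No hydrogen moves, nothing leaves, and every atom of the two reactants ends up in the product. How high is the saddle point on that path?

No structure was relaxed in a solvent: each number there rests on single points at the gas-phase geometries and is set against the gas phase; energies are electronic, at B3LYP-D3(BJ)/def2-SVP, the barrier counted from the complex of the two partners; 0.5 kcal/mol or less counts as about the same.

For the step as drawn, the calculation gives a barrier of 16.8 kcal/mol in the gas phase.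

For acetonitrile, the conductor-like model lowers the barrier by 0.2 kcal/mol; SMD lowers it by 0.2 kcal/mol: both count as about the same as in the gas phase.

For toluene, the conductor-like model leaves the barrier unchanged to the tenth of a kcal/mol; SMD raises it by 0.1 kcal/mol: both count as about the same as in the gas phase.

In the conductor-like model the barrier comes out about the same in acetonitrile and in toluene: 0.2 kcal/mol apart.

By charge is meant the IAO charge.

The labelled atoms are C6 and C3 of the ketene and C7 and O2 of the aldehyde: C6-C7 forms, C3-O2 forms, C6-C3 drops to a single bond and C7-O2 drops to a single bond.

The labelled atoms bear about as much charge, whatever its sign, at the transition state as at the reactant end of the path.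

In every 100 steps computed alike whose labelled atoms bear about as much charge, signs aside, at the transition state, acetonitrile in the conductor-like model lowers the barrier in 51, raises it in 16 and leaves it about the same in 33: this step belongs to the 33 with about the same barrier; in SMD acetonitrile leaves this step's barrier about the same.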